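Which bonds go in this step, and which of them moves first?

Let's begin with the groups around the reacting atoms in the drawing: `CC(C)Oc1cc2[c:8]([C:3](=[O:9])[O-:10])[n:7][o:4][c:5]2cc1F>>CC(C)Oc1cc([C:8]#[N:7])[c:5]([O-:4])cc1F.[C:3](=[O:9])=[O:10]`

The left side has a five-membered ring fused to a benzene ring. In that five-membered ring, C8 carries the carboxylate group, whose carbon is C3. C8 is also bonded to N7, N7 to O4, and O4 to C5, a carbon of the benzene ring. The isopropoxy group sits para to C5 and the fluorine meta to it. On the right, C8 and N7 form a cyano group, O4 remains bonded to C5 alone, and C3 has left as carbon dioxide. Two bonds must break: C3-C8 and N7-O4. The formal negative charge stands on the carboxylate on the left and on O4 on the right.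

The step drawn here, read from left to right, is a Kemp decarboxylation, in which a 1,2-benzisoxazole-3-carboxylate loses carbon dioxide as the N-O bond breaks, drawn as one step.

So the open questions are these: does one bond move ahead of the other, how far has each come at the saddle point, and what happens at O4 on the way there?

The optimised structure starts with a C3-C8 distance of 1.53 Å at the reactant end of the path and an N7-O4 distance of 1.40 Å. The saddle point shows C3-C8 at 1.81 Å and N7-O4 at 2.12 Å at the transition state.

For the progress of each bond, note that charges are IAO charges and bond orders are Wiberg bond orders in the IAO basis, at B3LYP-D3(BJ)/ma-def2-SVP (with p functions on hydrogen). N7-O4 has covered 67% of the way to its product bond order at the transition state, and C3-C8 has covered 46% of the way to its product bond order. As for the sequence, along the path N7-O4 changes before C3-C8.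

Now O4, the atom that takes the formal charge in the drawing. The calculation has a charge of -0.21 e on O4 at the reactant end of the path and a charge of -0.52 e on O4 at the transition state.

Where does the saddle point lie between the two ends? The saddle point is central, and the two breaking bonds have made 56% of their change in bond order on average at the transition state. Is there an intermediate on the way? The path has a single stage.

How high is the climb, then? What follows is electronic energy with zero-point energy at ωB97M-V/def2-TZVP on geometries from B3LYP-D3(BJ)/ma-def2-SVP (with p functions on hydrogen) in a conductor-like polarizable continuum model of acetonitrile, with each barrier counted from the reactant at its lowest located minimum, wherever nothing else is named; the geometries were optimised in that medium too. The calculation puts the step at a barrier of 26.2 kcal/mol at ωB97M-V/def2-TZVP//B3LYP-D3(BJ)/ma-def2-SVP (with p functions on hydrogen) in a conductor-like polarizable continuum model of acetonitrile, in electronic energy with zero-point energy, above the reactant at its lowest located minimum. The step closes with a -25.8 kcal/mol reaction energy at ωB97M-V/def2-TZVP//B3LYP-D3(BJ)/ma-def2-SVP (with p functions on hydrogen) in a conductor-like polarizable continuum model of acetonitrile, in electronic energy with zero-point energy, between the separate, relaxed molecules of the two sides.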